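The reaction under discussion is `C[CH:2]=[O:9].C=[CH:5][O:4]O>>C=[CH:5][O:9][C@@H:2](C)[O:4]O`, in which acetaldehyde `C[CH:2]=[O:9]` and the vinyl hydroperoxide `C=[CH:5][O:4]O` give the single product `C=[CH:5][O:9][C@@H:2](C)[O:4]O`. How high is the barrier, and how long are C2-O4, O9-C5 and C5-O4 at the transition state? For the convention of the answer, the level is B3LYP-D3/TZVP in the gas phase and the energies are given in electronic energy, unless something else is named; a barrier is counted from the separate reactants, each as the data set optimised it on its own. The energies are the RGD1 data set's own, at B3LYP-D3/TZVP; the set assigned the saddle point to this reaction with a trained classifier and reports no path followed from it at a DFT level; bond orders and charges are ours, at B3LYP-D3(BJ)/def2-SVP on the data set's geometries.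

The solution begins with the drawn structures. In the aldehyde, C2 carries a methyl group and a hydrogen and is doubly bonded to O9. In the hydroperoxide, the vinyl carbon C5 is bonded to O4, and O4 holds the hydroxyl oxygen. In the product, C5 is bonded to O9, and C2 is bonded to both O9 and O4, while O4 keeps its hydroxyl oxygen. Setting the pictures side by side gives the list of changes. C2-O4 forms. O9-C5 forms. C5-O4 breaks. C2-O9 drops to a single bond. The vinyl group has exchanged O4 for O9, and the carbonyl group stands inserted between the two. The four atoms C2, O9, C5 and O4 are the only ones involved, so at a single saddle point they close a ring of four atoms.

What does this ring look like at the saddle point? The calculation gives lengths of 1.62 Å for C2-O4 and 1.90 Å for O9-C5 and 1.78 Å for C5-O4 at the transition state. On the two new bonds, O9-C5 at the transition state, 1.90 Å, is longer than C2-O4, 1.62 Å.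

How far has each bond changed? To fix the terms, the charges are IAO charges and the bond orders are of Wiberg's kind, in the IAO basis, at B3LYP-D3(BJ)/def2-SVP on the data set's geometries. On the forming and breaking bonds the calculation finds that C2-O4 stands at 66% of its change in bond order at the transition state, O9-C5 stands at 40% of its change in bond order, and C5-O4 stands at 52% of its change in bond order. The carbonyl bond shows a C2-O9 bond order of 1.23. Where, then, does the saddle point stand between the two sides? By the calculation, on average the three forming and breaking bonds stand at 53% of their change in bond order, and the transition state is central. The evenness of the changes is expressed by a synchronicity of 0.87 at the transition state.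

How is charge spread over the ring? The carbonyl pair carries a charge of 0.32 e on C2 at the transition state and a charge of -0.51 e on O9. The pair of the breaking bond carries a charge of 0.12 e on C5 and a charge of -0.16 e on O4.

What remains is the cost of a ring of four atoms in which every bond is changing. The calculation gives a barrier of 58.1 kcal/mol in electronic energy at B3LYP-D3/TZVP in the gas phase (above the separate reactants, each as the data set optimised it on its own). For the balance between the two sides it gives a reaction energy of -11.0 kcal/mol in electronic energy at B3LYP-D3/TZVP in the gas phase (between the molecules of the two sides, each as the data set optimised it on its own). The way back from the product has a reverse barrier of 69.1 kcal/mol in electronic energy at B3LYP-D3/TZVP in the gas phase (above the product as the data set optimised it on its own).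

In short: a barrier of 58.1 kcal/mol in electronic energy at B3LYP-D3/TZVP in the gas phase (above the separate reactants, each as the data set optimised it on its own); C2-O4 at 1.62 Å and O9-C5 at 1.90 Å and C5-O4 at 1.78 Å at the transition state.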